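`CC(C)[S@:4]([S:2][CH3:3])=[O:9]`

On S4 of the reactant sit an isopropyl group and the oxygen O9, on S2 sits the methyl carbon C3, and the two sulfur atoms are joined to each other: `CC(C)[S@:4]([S:2][CH3:3])=[O:9]>>[CH2:3]=[S:2].CC(C)[S:4][OH:9]`. The step drawn here, read from left to right, is a syn elimination of a thiosulfinate over five centres, giving a thiocarbonyl compound and a sulfenic acid. C3 carries three hydrogens, and one of them, H3, passes from C3 to O9: the C3-H3 bond breaks and the H3-O9 bond forms. The S2-S4 bond breaks as well, and the reactant comes apart into two molecules. C3-S2 rises to a double bond, which gives thioformaldehyde. S4-O9 drops to a single bond, and O9 ends as the hydroxyl oxygen of the sulfenic acid. S4 is a stereocentre in the reactant and is none in that acid. At the saddle point the reacting atoms C3, S2, S4, O9 and H3 form a ring of five atoms. The structures are the gas-phase ones throughout, and a solvent model is laid on them in single-point calculations; one level serves throughout, B3LYP-D3(BJ)/def2-SVP, and the energies are electronic; the zero of every barrier is the reactant at its lowest located minimum. This step has a barrier of 17.9 kcal/mol in the gas phase and one of 19.2 kcal/mol in a conductor-like polarizable continuum model of acetonitrile: a change of +1.3 kcal/mol. In the class as counted, 89 steps, the median of the shifts is +0.9 kcal/mol, and +0.1 kcal/mol to +1.5 kcal/mol is the span of eight in ten; this step, itself counted, lies within that span. When a further step of the class is taken up, the class's rule gives that step's barrier in the conductor-like model of acetonitrile as the one in the gas phase plus 0.9 kcal/mol; the margin on that is 0.8 kcal/mol (so far does the span reach from its median); the margin tells how well the one medium's barrier can stand in for the other's, nothing on the continuum model's accuracy; more than half of the median shift is margin here (0.8 kcal/mol of 0.9 kcal/mol): the direction carries to a further step, the size much less so. This step's barrier by the rule is 17.9 kcal/mol plus 0.9 kcal/mol, which is 18.8 kcal/mol; the barrier computed in the conductor-like model of acetonitrile is 19.2 kcal/mol; the two lie 0.4 kcal/mol apart, inside the margin; had nothing been added, 1.3 kcal/mol would lie between the two. A basis as small as def2-SVP describes oxidised sulfur poorly. On the same geometries the more reliable ωB97M-V/def2-TZVP gives this step a gas-phase barrier of 28.2 kcal/mol.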